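Student: When `C/C=C(/C)N=C=CN` closes to a ring, what does the molecule go through on the way, and how high is the climb?

Let us begin at the reactant end, with every bond still as drawn. With labels the reactant is `C/[CH:7]=[C:8](/C)[N:6]=[C:2]=[CH:5]N`. Read the chain from one end to the other. C7 carries a methyl group and a hydrogen and is doubly bonded to C8. C8 carries a second methyl group and is singly bonded to N6. N6 is doubly bonded to C2, and C2 is doubly bonded to C5, the carbon that bears the amino group. The reacting atoms are these five in a row: C7, C8, N6, C2, C5. The two ends of that row are C7 and C5, and they are not bonded to each other.

Now the product, `C[CH:7]1[CH:5](N)[C-:2]=[N+:6]=[C:8]1C`. Here C5 and C7 are joined, so the chain has become a ring of five atoms. One bond forms, C5-C7, and none breaks. The other bonds of the chain are redrawn. C8-C7 drops to a single bond, and so does C5-C2. C8-N6 rises to a double bond. As drawn, C2 bears a negative formal charge and N6 a positive one.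

That leaves questions which the drawings do not settle. How long is C5-C7 at the top of the path, and how much of a bond is it there? Where along the path does the transition state lie? How high is it? And where does the ring end up in energy?

Two conventions come ahead of any number. On energies, barriers are counted from the minimum at the reactant end of the path; unless something else is named they are given in electronic energy, in the gas phase, at B3LYP-D3(BJ)/def2-SVP. On bonding, the bond orders are of Wiberg's kind, in the IAO basis.

The thing to watch throughout is the gap between the two chain ends. Look at that gap at the top of the profile: at 46% of the stretch of the path in which the bonds change the electronic energy at B3LYP-D3(BJ)/def2-SVP in the gas phase is 49.4 kcal/mol above the minimum at the reactant end of the path, with C5-C7 at 2.03 Å (bond order 0.51). The reacting atoms form a ring of five atoms there. As for the place of this point, judged by how far the bond changes have come, the transition state is central.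

For the height of the climb the calculation gives a barrier in electronic energy above the minimum at the reactant end of the path at B3LYP-D3(BJ)/def2-SVP in the gas phase that comes to 49.4 kcal/mol. A second treatment of the same geometries yields a barrier in electronic energy above the minimum at the reactant end of the path at ωB97M-V/def2-TZVP//B3LYP-D3(BJ)/def2-SVP in the gas phase that comes to 49.0 kcal/mol.

Is there a halt anywhere between the two ends? In the computed profile the path runs in one stage.

What remains is the far side of the top. Keep your eye on the same two carbons, and on the energy of the closed ring: at 100% of the stretch of the path in which the bonds change the electronic energy at B3LYP-D3(BJ)/def2-SVP in the gas phase is 39.9 kcal/mol above the minimum at the reactant end of the path, with C5-C7 at 1.60 Å (bond order 0.89).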